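`C[C:7]#[N+:1][CH2-:6].C1CC1[N:5]=[CH2:8]`

Which bonds have to be made and which broken between the labelled atoms C7, C8, C6 and N5? Read the step as drawn: `C[C:7]#[N+:1][CH2-:6].C1CC1[N:5]=[CH2:8]>>C[C:7]1=[N:1][CH2:6][N:5](C2CC2)[CH2:8]1`.

The step drawn here, read from left to right, is a 1,3-dipolar cycloaddition of a nitrile ylide to an imine.

On the left you have two molecules. The ylide `[CH2-:6][N+:1]#[C:7]C` is a short chain: a methyl group on C7, a triple bond from C7 to N1, which carries a formal plus charge, and then C6, a methylene end with a formal minus charge. The imine `[CH2:8]=[N:5]C1CC1` has a double bond between N5 and C8; C8 is a methylene end, and N5 bears a cyclopropyl group. What stands on the right? One neutral molecule, `C[C:7]1=[N:1][CH2:6][N:5](C2CC2)[CH2:8]1`, with a five-membered ring. You walk that ring as C7, N1, C6, N5 and C8. C7-C8 forms and C6-N5 forms. And what is gone? No bond breaks as drawn: C8-N5 drops to a single bond, and the triple bond of the ylide is a double bond in the product.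

One set of geometries, optimised at B3LYP-D3(BJ)/def2-SVP, serves both levels; the energies are electronic, in the gas phase; each reaction energy is taken between the separate, relaxed molecules of the two sides. For this step the calculation gives a reaction energy of -63.5 kcal/mol at B3LYP-D3(BJ)/def2-SVP and of -69.8 kcal/mol at ωB97M-V/def2-TZVP; that is a shift of -6.3 kcal/mol. Over 45 counted steps of this class, the median shift is -4.8 kcal/mol and eight of ten fall between -5.6 kcal/mol and -3.9 kcal/mol; this step, one of those counted, lies under that span. As to a further step of the class, the reaction energy at ωB97M-V/def2-TZVP is estimated as the one at B3LYP-D3(BJ)/def2-SVP less 4.8 kcal/mol, give or take 0.9 kcal/mol, as far as that span reaches from the median; the margin is on the shift between the two levels alone, not on how accurate either level is. For this step the rule yields -63.5 kcal/mol less 4.8 kcal/mol, that is -68.3 kcal/mol; the calculation at ωB97M-V/def2-TZVP has -69.8 kcal/mol, 1.5 kcal/mol away, outside the margin.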